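`CC(C)/[CH:6]=[S+:8]/[O-:3].CNC(=O)[CH:4]=[CH2:9]>>CNC(=O)[C@@H:4]1[C@@H:6](C(C)C)[S:8][O:3][CH2:9]1`

`CC(C)/[CH:6]=[S+:8]/[O-:3].C1CC([CH:4]=[CH2:9])C1>>CC(C)[C@H:6]1[S:8][O:3][CH2:9][C@@H:4]1C1CCC1`

The two reactions shown share their class: either one, taken from left to right as drawn, is a 1,3-dipolar cycloaddition of a sulfine (a thiocarbonyl oxide) to an alkene.

One group is swapped: the methylcarbamoyl member has a methylcarbamoyl group on C4 where the cyclobutyl member has a cyclobutyl group. The rest of the drawing is the same for both. On the left-hand side stand two separate molecules. One is the sulfine, with a double bond C6-S8, a formal positive charge on S8, a formal negative charge on O3 and an isopropyl group on C6. The other is the alkene, with its double bond C4-C9, C9 being a bare methylene end and C4 carrying the varied group. On the right-hand side stands one neutral molecule, a five-membered ring running C4, C6, S8, O3, C9 and back to C4. Two bonds are new there: C6-C4 and O3-C9. C6-S8 drops to a single bond, and C4-C9 drops to a single bond. The formal charges on S8 and O3 are gone. The varied group sits directly on C4, an atom whose bonds change: an alkene carbon on the left-hand side, a ring carbon bonded to C6 and C9 on the right-hand side.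

Two reaction energies within 1.0 kcal/mol of each other are too close to call; otherwise the more negative one is named as the lower; neither the kind of energy nor the level changes: each number is an electronic reaction energy at B3LYP-D3(BJ)/def2-SVP; a reaction energy is, for both members, the difference between the separate, relaxed molecules of the two sides, left-hand side subtracted from right-hand side; the structures of reactants and products were optimised once, in the gas phase, and both media use them.

In the gas phase the methylcarbamoyl member shows a reaction energy of -46.7 kcal/mol, the cyclobutyl member one of -45.0 kcal/mol: a difference of 1.7 kcal/mol, and the methylcarbamoyl member lies lower.

For the reaction energy in a conductor-like polarizable continuum model of toluene the calculation returns -43.8 kcal/mol for the methylcarbamoyl member and -43.4 kcal/mol for the cyclobutyl member: a difference of 0.4 kcal/mol, too close to call.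

Run the cyclobutyl member's reaction forwards and the methylcarbamoyl member's backwards, on paper: the energy of that exchange is the cyclobutyl member's reaction energy less the methylcarbamoyl member's.

The shifts from the gas phase to the conductor-like model of toluene are +2.9 kcal/mol (the methylcarbamoyl member) and +1.6 kcal/mol (the cyclobutyl member): the difference goes from +1.7 kcal/mol to +0.4 kcal/mol, a change of 1.3 kcal/mol.

The count for this class covers 480 pairs built from 376 reactions: signs aside, the median is 1.8 kcal/mol for a reaction energy's shift and 0.3 kcal/mol for a difference's change, and 0.5 kcal/mol bounds the change in eight pairs out of ten; a lower member is named in the gas phase in 374 pairs; in the conductor-like model of toluene that member stays lower in 364, gives way in none, and the call is too close in 10; this pair was itself counted.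

Given a further pair from this class, no correction is applied: the difference in the gas phase is taken over in the conductor-like model of toluene, and eight times out of ten that misses by 0.5 kcal/mol or less; in 364 of the 374 ranked pairs the lower member stays the same; one reaction energy alone shifts by 1.8 kcal/mol in the median, at least double the 0.3 kcal/mol of a difference; what is measured is the change of medium, not the error of the continuum model.

The rule, applied to this pair, misses by 1.3 kcal/mol, outside the 0.5 kcal/mol allowed; the methylcarbamoyl member lies lower in the gas phase, while in the conductor-like model of toluene no lower member can be named.

How often such an estimate holds was counted on some computed cases of the class; for further cases it may hold less often.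

Oxidised sulfur needs a larger basis than def2-SVP. The gas-phase reaction energies are better taken from ωB97M-V/def2-TZVP, which on the same geometries gives -37.1 kcal/mol for the methylcarbamoyl member and -36.3 kcal/mol for the cyclobutyl member.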